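In `C[C:3]1=[CH:2][C:9](=[O:6])[N:1](C)C1O>>C[C:3]1([CH:2]=[C:9]=[O:6])C(O)[N:1]1C`, a methyl group sits on N1, another methyl group sits on C3, and the carbon that links N1 to C3 carries a hydroxyl group and one hydrogen. The steps of its class are taken from two public data sets and computed anew: those in which the same pattern of bonds between the same elements forms, breaks and changes in order.

The reactant `C[C:3]1=[CH:2][C:9](=[O:6])[N:1](C)C1O` is a five-membered cyclic amide. Its ring runs from N1 through C9, C2 and C3 to the hydroxyl-bearing carbon, which closes back onto N1. C9 is the carbonyl carbon: it carries O6 and stands between N1 and C2. C2 bears one hydrogen and is joined to C3 by a double bond, and the carbonyl group and this ring double bond therefore share the bond C9-C2.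

In this step, N1-C3 forms and N1-C9 breaks. C3-C2 drops to a single bond, and C9-C2 rises to a double bond. C9-O6 is drawn as a double bond on both sides of the arrow. No hydrogen changes its place, and the hydroxyl-bearing carbon keeps its hydroxyl group and its bonds to N1 and C3. At the saddle point, four of the five labelled atoms, N1, C3, C2 and C9, form a ring, and C9-O6 lies outside it.

The product `C[N:1]1C(O)[C:3]1(C)[CH:2]=[C:9]=[O:6]` is an aziridine with a new three-membered ring of N1, C3 and the hydroxyl-bearing carbon. N1 now bears no carbonyl group, and C3 now bears a ketene side chain, in which C2 carries its hydrogen and C9 carries O6.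

Barriers from the minimum at the reactant end of the path, in electronic energy, in the gas phase, on geometries optimised at B3LYP-D3(BJ)/def2-SVP. At B3LYP/def2-SVP this step's barrier is 75.6 kcal/mol, at B3LYP-D3(BJ)/def2-SVP 75.4 kcal/mol: a move by -0.2 kcal/mol. Eight of ten of the 181 steps of its class computed alike show a move between -1.1 kcal/mol and +0.1 kcal/mol, with a median of -0.4 kcal/mol: this step lies inside that span. The class's median move, -0.4 kcal/mol, is small: what counts on a next step of this class computed alike is the allowance: the barrier at B3LYP/def2-SVP with the median added came within 0.7 kcal/mol of the barrier at B3LYP-D3(BJ)/def2-SVP in eight of ten or more of these steps. For this step the sum is 75.2 kcal/mol and the barrier at B3LYP-D3(BJ)/def2-SVP 75.4 kcal/mol: 0.2 kcal/mol apart, within the allowance; without the median added the miss is 0.2 kcal/mol; this step is one of the 181 steps counted.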